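The step as drawn is `CC/[N:7]=[CH:8]/[N:5](C)[C:6](C)=O>>CC[N:7](/[CH:8]=[N:5]/C)[C:6](C)=O`: an ethyl group sits on N7, a methyl group and an acetyl group sit on N5, and C8 between them carries a single hydrogen. As drawn, from left to right, this step is a 1,3-shift of an acyl group between the two nitrogens of an amidine. The reactant is an open-chain, neutral molecule with the atoms N7, C8, N5 and C6 in a row. N7 is doubly bonded to C8 and carries the ethyl group as well, so it holds two neighbours. N5 holds three neighbours, all by single bonds: its methyl group, C8 and the carbonyl carbon C6. C6 is the acyl carbon: it bears a methyl group and a doubly bonded oxygen, and its third bond goes to N5. As drawn, the ethyl group and N5 lie on opposite sides of the N7-C8 double bond. Two atoms, C8 and N5, separate C6 from N7 in the reactant, and C6 and N7 are unbonded there. Four bonds change in this step. The bond C6-N7 forms and the bond C6-N5 breaks, so the acetyl group changes its nitrogen while its own methyl group and oxygen stay on C6. The bond N5-C8 rises to a double bond, and C8-N7 drops to a single bond. The hydrogen on C8, the ethyl group and the methyl group on N5 keep their places. In the product, N7 bears the ethyl group, the acetyl group and C8; N5 bears its methyl group and the new double bond to C8, with the methyl group and N7 on opposite sides of that double bond. The geometries come from B3LYP-D3(BJ)/def2-SVP; the barriers, electronic energies in the gas phase, count from the reactant at its lowest located minimum. This step's barrier is 41.4 kcal/mol at B3LYP/def2-SVP and 40.8 kcal/mol at B3LYP-D3(BJ)/def2-SVP: it moves by -0.6 kcal/mol. Eight of ten of the 59 steps of its class computed alike show a move between -1.0 kcal/mol and +0.8 kcal/mol, with a median of -0.1 kcal/mol: this step lies inside that span. A small median move, -0.1 kcal/mol: what counts on a next step of this class computed alike is the allowance, 0.9 kcal/mol around the barrier at B3LYP/def2-SVP with the median added: it held in eight of ten or more of these steps. This step's own sum, 41.3 kcal/mol, misses its barrier at B3LYP-D3(BJ)/def2-SVP by 0.5 kcal/mol: within the allowance; taken as it is, the barrier at B3LYP/def2-SVP misses that at B3LYP-D3(BJ)/def2-SVP by 0.6 kcal/mol; this step is itself among the 59 steps counted.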